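Starting from `[N-:9]=[N+:5]=[O:6].COC[C:3](C(=O)OC)=[CH2:1]>>COC[C@:3]1(C(=O)OC)[N:9]=[N:5][O:6][CH2:1]1`, which bonds between the labelled atoms have to be made, which have to change, and what does each reacting atom carry at the end?

As drawn, from left to right, this step is a 1,3-dipolar cycloaddition of nitrous oxide to an alkene.

Two bonds have to be made: O6-C1 and N9-C3. No bond breaks in the drawn structures. O6-N5 drops to a single bond, and C1-C3 drops to a single bond. The link between N9 and N5 is drawn double on both sides of the arrow.

The smaller molecule is a chain of three atoms, N9, N5 and O6, with a double bond between each pair of neighbours. N9, at one end, carries the formal negative charge, N5, in the middle, carries the formal positive charge, and O6, at the other end, carries no formal charge. This molecule has neither carbon nor hydrogen.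

The other molecule is an alkene. C1 is its terminal methylene carbon, with two hydrogens and no other group. C3 has no hydrogen and bears two groups: a methoxymethyl group and a methyl ester group, whose carbonyl carbon is attached directly to C3. Neither group has a bond among those that change. The oxygen end of the chain is joined to the unsubstituted alkene carbon, and the nitrogen end to the carbon with the two groups.

What is new in the product `COC[C@@:3]1(C(=O)OC)[CH2:1][O:6][N:5]=[N:9]1` is a ring of five atoms, made of one oxygen, two nitrogens and two carbons, with no formal charges. C3 now bears N9, C1 and its two groups, and is drawn as a stereocentre. C1 bears O6, C3 and its two hydrogens. O6 bears C1 and N5, N5 bears O6 and N9, and N9 bears N5 and C3.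

B3LYP-D3(BJ)/def2-SVP for energies, geometries and harmonic frequencies alike, ideal gases at 298.15 K and 1 atm each; in this class two molecules meet at the saddle point, and barriers count from the separated molecules.

From electronic to Gibbs free energy a barrier adds three changes: zero-point energy, thermal enthalpy, and entropy times minus the temperature.

This reaction's barrier: 24.2 kcal/mol in electronic energy, 36.8 kcal/mol in free energy; the correction is +12.6 kcal/mol.

Two molecules become one unit at the saddle point, so free motion turns into vibration: the entropy term alone comes to +12.2 kcal/mol.

76 reactions of the class are counted: their median correction is +12.0 kcal/mol, and four of five run from +11.7 kcal/mol to +12.3 kcal/mol; here it lies over that range.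

Adding 12.0 kcal/mol to the electronic barrier of each of these reactions gave the one in free energy to within 0.3 kcal/mol in at least four cases in five: the margin to keep.

Here: 36.2 kcal/mol by the sum, 36.8 kcal/mol by the calculation: 0.6 kcal/mol apart, outside the margin.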